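The bonds to be made in `CC(C)(C)[CH:4]=[C:2]=O.FC=[C:9]=[O:5]>>CC(C)(C)[C@@H:4]1[C:2](=O)[O:5]/[C:9]1=C\F` are C4-C9 and C2-O5: two new bonds form, each joining an atom of one ketene to an atom of the other. The same drawing shows that C4-C2 drops to a single bond and that C9-O5 drops to a single bond. No atom is shed, and the product holds every atom of the two ketenes.

Consider the partners in turn. In `CC(C)(C)[CH:4]=[C:2]=O`, C4 carries a hydrogen and the tert-butyl group and is doubly bonded to C2, and C2 also carries a doubly bonded oxygen. In `FC=[C:9]=[O:5]`, C9 is doubly bonded to O5 on one side and, on the other, to the carbon that bears hydrogen and fluorine. The two molecules contribute different atoms: the tert-butyl ketene brings its two carbons C4 and C2 to the new bonds, and the fluorine-bearing ketene brings C9 and O5.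

Two double bonds take no part in these changes. The oxygen on C2 stays a carbonyl oxygen in `CC(C)(C)[C@@H:4]1[C:2](=O)[O:5]/[C:9]1=C\F`, and the double bond from C9 to the fluorine-bearing carbon stands on both sides of the arrow.

The product as drawn holds a four-membered ring of three carbons and one oxygen. Going round it, C4 is bonded to C2, C2 to O5, O5 to C9, and C9 to C4. C4 ends as a ring carbon with four different substituents: hydrogen, the tert-butyl group, C2 and C9. O5 ends as the ring oxygen between C2 and C9.

How high is the saddle point on the way from the two ketenes to this product?

Energies are electronic, at B3LYP-D3(BJ)/def2-SVP; the barrier is counted from the complex of the two partners; each number in a solvent rests on single points at the gas-phase geometries and is set against the gas phase; 0.5 kcal/mol or less counts as about the same. The calculation gives the step a barrier of 14.3 kcal/mol in the gas phase. Acetonitrile lowers the barrier by 8.9 kcal/mol in the conductor-like model and lowers it by 9.2 kcal/mol in SMD. Toluene lowers the barrier by 4.7 kcal/mol in the conductor-like model and lowers it by 4.3 kcal/mol in SMD. Of the two solvents in the conductor-like model, acetonitrile gives the lower barrier, by 4.2 kcal/mol. Charges are IAO charges. The labelled atoms are C4 and C2 of the tert-butyl ketene and C9 and O5 of the fluorine-bearing ketene, the atoms at which C4-C9 and C2-O5 form and at which C4-C2 and C9-O5 drop to single bonds. Signs aside, the labelled atoms bear 0.14 e more charge at the transition state than at the reactant end of the path. Take 100 steps computed alike whose labelled atoms bear over 0.10 e more charge, signs aside, at the transition state: acetonitrile in the conductor-like model lowers the barrier in 71 of them, leaves it about the same in 20 and raises it in 9; this step is among the 71 with the lower barrier; in SMD acetonitrile lowers this step's barrier.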